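Look at the drawing with me: `Clc1ccc([C:5]2=[CH:9][CH2:3][S:7][CH:8]=[CH:4]2)cc1>>Clc1ccc(/[C:5]([CH:9]=[CH2:3])=[CH:4]/[CH:8]=[S:7])cc1`. What sits on the reacting atoms? On C5 you find a phenyl ring with chlorine at its para position, next to the methylene carbon C3 you find the sulfur S7, and C9, C4 and C8 each carry one hydrogen. The step drawn here, read from left to right, is a six-electron ring opening of a 2H-thiopyran, in which the bond from sulfur to the saturated ring carbon breaks, to an open-chain thiocarbonyl compound with a cis middle double bond.

Which atoms make up the ring of the reactant? Six of them: S7, C3, C9, C5, C4 and C8, in that order round the ring. Which bond is lost? S7-C3 breaks, and it is the one bond of the step that breaks; no new pair of atoms becomes bonded. Now trace the double bonds along the remaining chain. C3-C9 rises to a double bond, C9-C5 drops to a single bond, C5-C4 rises to a double bond, C4-C8 drops to a single bond, and S7-C8 rises to a double bond. What is new in the product? You now have an open chain: C3 is the methylene end of a vinyl group on C5, C8 carries its hydrogen and a double bond to sulfur, and S7 is a terminal thiocarbonyl sulfur bonded to C8 alone.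

In the steps of this class one molecule passes through the saddle point; either barrier is a height above the reactant at its lowest located minimum; energies, harmonic frequencies and geometries are from B3LYP-D3(BJ)/def2-SVP, the gas ideal, 1 atm, 298.15 K. To the electronic barrier are added the changes in zero-point energy and thermal enthalpy and the entropy term, which is minus the temperature times the change in entropy. In free energy the barrier of this step reads 23.2 kcal/mol, in electronic energy 24.7 kcal/mol: they differ by the correction, -1.5 kcal/mol. One molecule keeps its translation and nearly all its rotation: the entropy term alone comes to -0.2 kcal/mol. 290 steps counted for the class: a median correction of -1.6 kcal/mol, four in five between -2.0 kcal/mol and -1.2 kcal/mol; this step's correction lies inside that range. Take 1.6 kcal/mol off a further step's electronic barrier to estimate its barrier in free energy; of the class's counted steps at least four in five lay within the margin, 0.4 kcal/mol. Here: 24.7 kcal/mol less 1.6 kcal/mol leaves 23.1 kcal/mol, against 23.2 kcal/mol computed: 0.1 kcal/mol apart, inside the margin. On the same geometries the more reliable ωB97M-V/def2-TZVP gives this step an electronic barrier of 32.8 kcal/mol.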